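The question is which bonds the step `[F:3][C:1][F:6].CC[C:7]#[C:2]c1cccc([N+](=O)[O-])c1>>CC[C:7]1=[C:2](c2cccc([N+](=O)[O-])c2)[C@:1]1([F:3])[F:6]` makes and breaks, and what sits at its reacting atoms. C1-C7 and C1-C2 have to be made, and none of the connections between labelled atoms has to be broken outright. As drawn, from left to right, this step is an addition of a singlet carbene to an alkyne (a cyclopropene forms). On the left stand two separate molecules. One is difluorocarbene, a neutral carbon C1 that carries the fluorines F3 and F6 and has no other neighbour. The other is an open-chain alkyne whose triple bond joins C7 to C2. C7 carries an ethyl group, joined through its methylene carbon. C2 carries a phenyl ring, and that ring bears a nitro group in the meta position relative to C2. The nitrogen of the nitro group has a formal positive charge and one of its oxygens a formal negative charge. Neither C2 nor C7 carries a hydrogen atom. On the right stands one molecule, and it holds a three-membered ring. The members of that ring are C1, C2 and C7. C7-C2 is drawn as a double bond in the product, and it is the one double bond of the ring. C1 has four neighbours in the product: F3, F6, C2 and C7. C2 has three neighbours there: C1, C7 and the phenyl ring. C7 also has three: C1, C2 and the ethyl group.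
Each reaction energy is taken between the separate, relaxed molecules of the two sides; one set of geometries, optimised at B3LYP-D3(BJ)/def2-SVP, serves both levels; electronic energies in the gas phase are used throughout. From B3LYP-D3(BJ)/def2-SVP to B3LYP-D3(BJ)/def2-TZVP this step's reaction energy goes from -57.3 kcal/mol to -50.4 kcal/mol: the reaction energy shifts by +6.9 kcal/mol. In this class, with 239 steps counted, the median shift is +8.1 kcal/mol and eight of ten fall between +6.8 kcal/mol and +9.2 kcal/mol; this step, one of those counted, lies inside that span. With a further step of this class in hand, add 8.1 kcal/mol to the value at B3LYP-D3(BJ)/def2-SVP, and the result estimates that step's reaction energy at B3LYP-D3(BJ)/def2-TZVP, give or take 1.3 kcal/mol, that span's farthest reach from its median; the margin tells how well the one level can stand in for the other in this class, not how accurate either is. On this step: -57.3 kcal/mol plus 8.1 kcal/mol gives -49.2 kcal/mol, against -50.4 kcal/mol at B3LYP-D3(BJ)/def2-TZVP, 1.2 kcal/mol away, inside the margin.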